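I begin with what the forecaster could see. It saw the structures, the bonds that change, the level and the medium. It saw no number from any calculation. I write the step down as drawn: `[N:2](CCCNc1c2c(cc(cc2)Cl)ncc1)(CCC[CH2:1][Br:9])[C@@H](c1ccc(-c2ccc(cc2)F)s1)C>>C(C[N+:2]1([C@H](C)c2ccc(-c3ccc(F)cc3)s2)CCC[CH2:1]1)CNc1ccnc2cc(Cl)ccc21.[Br-:9]`. The drawing shows a ring closure in which an amine displaces bromide from its own chain.

I read the structures. N2 carries three carbon groups. One is a four-carbon chain. C1 is its terminal carbon and bears Br9. N2-C1 forms and C1-Br9 breaks. The product carries a five-membered ring with a positively charged nitrogen.

Now the forecaster's reasoning, step by step. The forecaster reasoned that N2 would attack C1 from the back of the carbon-bromine bond. The forecaster thought a neutral molecule would separate into charges in the gas phase. That should raise the barrier. Closing a five-membered ring should help. The short tether should keep the approach from being linear. The branched carbon on N2 should raise the barrier slightly. The thiophene ring should lower the nucleophilicity of N2 a little. The forecaster concluded with one figure for the barrier from this balance. It expected strong stretching of the carbon-bromine bond at the saddle point. It reasoned that ionic separation would need strong participation from N2. It assumed that the tether would hold N2 close. The forecaster inferred a forming bond that should be fairly advanced.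

I turn to the calculation. Coordinates and energies are those of a neural network potential, OrbMol v2. Counting starts at the minimum at the start of the path, in gas-phase electronic energy.

I take the height now. The calculation finds a barrier that comes to 26.4 kcal/mol. The blind guess of 24.0 kcal/mol for the barrier was 2.4 kcal/mol too low. Beside it I note a reaction energy of -0.4 kcal/mol between the path's two minima, where the products remain together as an ion pair. One starting conformer stands behind the barrier.

Now the geometry, one bond at a time. The Wiberg bond orders were taken from GFN2-xTB. The breaking bond comes next, and the reactant has C1-Br9 of length 1.95 Å at the start of the path. The optimised saddle point shows C1-Br9 of length 2.51 Å in the transition structure. The guess of 2.55 Å for C1-Br9 came out 0.04 Å too long. The same picture carries C1-Br9 with a bond order of 0.53.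

The forming bond is my final question. The product has N2-C1 of length 1.51 Å at the path's end. The saddle point carries N2-C1 with a bond order of 0.36 at the transition state, and it shows N2-C1 at 1.99 Å at the saddle. The forecast of 2.05 Å for N2-C1 proved 0.06 Å too long. The potential stands in for ωB97M-V in def2-TZVPD.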